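`C=[C:5]([O:4]N)[NH:3][CH2:1]C`

Three groups sit on C5 in the reaction `C=[C:5]([O:4]N)[NH:3][CH2:1]C>>C[CH2:1][O:4]N.C=[C:5]=[NH:3]`: a terminal methylene joined to it by a double bond, the oxygen O4, and the nitrogen N3. A class means here the same pattern of bonds that form, break or change their order, between the same elements; its members are steps of two public data sets, computed anew. O4 bears an amino group, and the nitrogen-oxygen bond to that group lies outside the reacting atoms and stays intact through the step. N3 bears one hydrogen and an ethyl group. Its link to that group runs through C1, the methylene carbon of the ethyl group, and C1 carries two hydrogens and a methyl group besides N3. The reactant `C=[C:5]([NH:3][CH2:1]C)[O:4]N` is one open-chain molecule in which C1 and O4, the two atoms that must become bonded, are separated by N3 and C5.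

The step carries the ethyl group from N3 to O4 and splits the molecule in two. C1-N3 breaks and C1-O4 forms, so C1 exchanges a nitrogen partner for an oxygen partner and keeps its methyl group and its two hydrogens. C5-O4 breaks in the same step, and N3-C5 rises to a double bond. As drawn, every hydrogen stays on its atom. At the saddle point the reacting atoms C1, N3, C5 and O4 form a ring of four atoms.

Two molecules leave the step. The ethoxyamine `C[CH2:1][O:4]N` has the new bond from the ethyl group to O4, which now bears that group and the amino group. The ketenimine `C=[C:5]=[NH:3]` has C5 bearing two double bonds, one to the methylene carbon and one to N3, and N3 now bears a single hydrogen as its only other substituent.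

Electronic energies in the gas phase, barriers from the minimum at the reactant end of the path; both levels on geometries from B3LYP-D3(BJ)/def2-SVP. -3.2 kcal/mol: by so much this step's barrier moves from M06-2X/def2-TZVP, 88.7 kcal/mol, to ωB97M-V/def2-TZVP, 85.5 kcal/mol. The 143 steps of its class computed alike show -3.2 kcal/mol in the median for that change, eight of ten between -3.8 kcal/mol and -2.0 kcal/mol: this step lies inside that span. A next step of this class computed alike: its barrier at M06-2X/def2-TZVP plus the class's median, give or take 1.2 kcal/mol, is what to expect at ωB97M-V/def2-TZVP: it held in eight of ten or more of these steps. For this step the sum is 85.5 kcal/mol and the barrier at ωB97M-V/def2-TZVP 85.5 kcal/mol: 0.0 kcal/mol apart, within the allowance; without the median added the miss is 3.2 kcal/mol; this step is one of the 143 steps counted.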